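`CCOC(=O)c1cc[c:8](-[c:5]2[n:4][o:9][c:6](=O)[o:2]2)cn1`

Start with what sits on the reacting atoms. C8 is a carbon of a pyridine ring, and the same ring carries an ethyl ester group on the carbon next to its nitrogen. C8 is bonded to C5, which belongs to a second ring of five atoms: C5, N4, O9, C6 and O2. C5 has N4 and O2 as its neighbours in that ring, N4 is joined to O9, and C6 sits between O9 and O2 and carries a carbonyl oxygen. Here is the step as drawn: `CCOC(=O)c1cc[c:8](-[c:5]2[n:4][o:9][c:6](=O)[o:2]2)cn1>>CCOC(=O)c1cc[c:8]([N:4]=[C:5]=[O:2])cn1.O=[C:6]=[O:9]`. The step drawn here, read from left to right, is a loss of carbon dioxide from a dioxazolone to an isocyanate (the Lossen type). Read the labels and you find four bonds drawn as changing: C8-N4 forms, while C8-C5, N4-O9 and C6-O2 break.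

What would you make of this from the structures alone? The forecaster reasoned that N4-O9 would be the weak point of the ring. It reasoned that C6-O2 would let go only once C6 had carbon dioxide character. It expected N4-O9 to lengthen first and C6-O2 to follow. The forecaster argued that the shift of C8 from C5 to N4 would have to wait for an electron-poor nitrogen. It expected C8-C5 to break and C8-N4 to form behind the transition state, in a second stage. The path should then run in two stages, fragmentation and then migration. The forecaster pictured a central transition state with the carbon dioxide partly detached. The forecaster judged the ester-bearing pyridine ring a reluctant migrating group, and it expected the barrier to be on the higher side for this ring class.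

Now the calculation. Energies are given in electronic energy at B3LYP-D3(BJ)/def2-SVP in the gas phase, unless something else is named, and a barrier is counted from the minimum at the reactant end of the path. By bond order is meant the Wiberg bond order in the IAO basis, by charge the IAO charge.

Keep your eye on the ring bonds C6-O2 and N4-O9: at 24% of the stretch of the path in which the bonds change the electronic energy at B3LYP-D3(BJ)/def2-SVP in the gas phase is 36.1 kcal/mol above the minimum at the reactant end of the path, with C8-N4 at 2.29 Å (bond order 0.04), C8-C5 at 1.51 Å (0.94), N4-O9 at 1.69 Å (0.67), C6-O2 at 1.96 Å (0.38).

Where does the transition state lie? The transition state comes at 38% of the stretch of the path in which the bonds change. The blind forecast that the transition state would be central holds: the four forming and breaking bonds have made 45% of their change in bond order at the transition state, on average: by that measure (under 40% early, over 60% late) it is central; where it lies on the way, in per cent of the stretch, is another measure.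

How high is the climb? It comes out as a barrier of 44.5 kcal/mol in electronic energy above the minimum at the reactant end of the path at ωB97M-V/def2-TZVP//B3LYP-D3(BJ)/def2-SVP in the gas phase. Beside it stands a barrier of 42.1 kcal/mol in electronic energy above the minimum at the reactant end of the path at B3LYP-D3(BJ)/def2-SVP in the gas phase. The blind forecast of 32.0 kcal/mol for the barrier in electronic energy above the minimum at the reactant end of the path at B3LYP-D3(BJ)/def2-SVP in the gas phase lies 10.1 kcal/mol under the calculated value.

Do the bonds change together or one after the other? Along the path C8-N4 lags behind N4-O9, and along the path C6-O2 changes before C8-C5. On the sequence inside the ring, the blind forecast that N4-O9 would change before C6-O2 along the path has the numbers leaning against it: they put C6-O2 ahead, though not by enough on every measure for a firm call. The forecast that the path would run in two stages does not hold: the path runs in one stage.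

Now look at the two bonds at C8, namely C8-N4 and C8-C5: at 98% of the stretch of the path in which the bonds change the electronic energy at B3LYP-D3(BJ)/def2-SVP in the gas phase is 15.9 kcal/mol below the minimum at the reactant end of the path, with C8-N4 at 1.44 Å (bond order 0.94), C8-C5 at 2.02 Å (0.09), N4-O9 at 2.71 Å (0.00), C6-O2 at 2.59 Å (0.01). At 98% of that stretch the path is not yet at its end: the energy there lies 31.8 kcal/mol above the minimum at the product end of the path. The calculation gives a -47.7 kcal/mol reaction energy in electronic energy between the minima at the two ends of the path at B3LYP-D3(BJ)/def2-SVP in the gas phase.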